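Let us put the two partners on the board and read what sits where. The left one is `CC[N+:5](=[CH2:1])[O-:6]`. Its C1 is a methylene end, double-bonded to N5; N5 carries an ethyl group and a formal positive charge, and O6, attached to N5, carries the formal negative charge. The right one is `c1coc([C:9]#[CH:4])n1`. Its triple bond joins C9 and C4. C4 is a terminal carbon with one hydrogen, and C9 bears a five-membered ring holding one oxygen and one nitrogen, attached through the ring carbon that stands between those two atoms.

Now we draw what comes out, `CC[N:5]1[CH2:1][C:9](c2ncco2)=[CH:4][O:6]1`. We see a new five-membered ring made of N5, C1, C9, C4 and O6, with the ethyl group still on N5 and the other ring still on C9. Of its atoms, N5, C1 and O6 come from the left partner, C9 and C4 from the right one. C1 and O6 are the two ends of the three-atom unit on the left. C1-C9 forms, which ties C1 to the carbon that bears the ring. O6-C4 forms, which ties O6 to the carbon that bears the hydrogen. C1-N5 drops to a single bond. C9-C4 stands as a triple bond on the left and as a double bond on the right, and the formal charges on N5 and O6 are gone.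

As drawn, from left to right, this step is a 1,3-dipolar cycloaddition of a nitrone to an alkyne.

We fix our terms for the walk along the path: here the level is B3LYP-D3(BJ)/def2-SVP in the gas phase, energies are told in electronic energy and a barrier is measured from the complex of the two partners, save where something else is named. Also, by bond order is meant the Wiberg bond order in the IAO basis. The path runs in one stage.

Where does the transition state lie? The transition state lies at 43% of the stretch of the path in which the bonds change. At that place our eyes go to the gaps C1-C9 and O6-C4: 43% into the stretch of the path in which the bonds change, the electronic energy at B3LYP-D3(BJ)/def2-SVP in the gas phase stands at 11.9 kcal/mol above the complex of the two partners; C1-C9 is 2.22 Å long (bond order 0.31), O6-C4 is 2.06 Å long (0.35).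

How high is the barrier? The calculation gives an 11.9 kcal/mol barrier above the complex of the two partners, in electronic energy at B3LYP-D3(BJ)/def2-SVP in the gas phase. Right beside it stands a 14.6 kcal/mol barrier above the complex of the two partners, in electronic energy at ωB97M-V/def2-TZVP//B3LYP-D3(BJ)/def2-SVP in the gas phase.

Is this transition state early or late? Early or late is judged here by the bond orders: on average the two forming bonds have come 30% of their way at the transition state (early under 40%, late over 60%), which makes it early; the place on the way, in per cent of the stretch, is a second measure.

What do C1-C9 and O6-C4 look like toward the close of that stretch? 97% into the stretch of the path in which the bonds change, the electronic energy at B3LYP-D3(BJ)/def2-SVP in the gas phase stands at 33.7 kcal/mol below the complex of the two partners; C1-C9 is 1.58 Å long (bond order 0.94), O6-C4 is 1.44 Å long (1.03).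

At 97% of that stretch the path is not yet at its end: the energy there lies 14.0 kcal/mol above the minimum at the product end of the path. The calculation assigns the step a reaction energy of -47.7 kcal/mol between the minima at the two ends of the path, in electronic energy at B3LYP-D3(BJ)/def2-SVP in the gas phase.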